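Three bonds form and two break in `NC(=O)[CH:5]=[CH2:3].C1CCC([C:9](=[O:6])[O:8][OH:7])C1>>NC(=O)[C@@H:5]1[CH2:3][O:7]1.C1CCC([C:9]([OH:6])=[O:8])C1`: C3-O7, C5-O7 and H7-O6 form, while O7-H7 and O7-O8 break. As drawn, from left to right, this step is an epoxidation of an alkene by a peracid (the Prilezhaev reaction). Read off the drawing, O7 is the end oxygen of the peracid group in `[O:6]=[C:9]([O:8][OH:7])C1CCCC1`, and it carries H7. In the product it is bonded to both alkene carbons of `[CH2:3]=[CH:5]C(N)=O`, C3 and C5, and C3-C5 drops to a single bond. On the other side, H7 ends up on O6, C9-O6 drops to a single bond and O8-C9 rises to a double bond. The amide group stays on C5 throughout, and the five-membered carbon ring of the peracid stays on C9.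

The drawing leaves my practical questions open. How high is the saddle point that all these changes pass through? When I quote "the barrier", which number do I mean? Does that number stay where it is as I go from one kind of energy to the next, and in which direction does it move each time?

I need one convention to start from: energies are given in electronic energy at ωB97M-V/def2-TZVP//B3LYP-D3(BJ)/def2-SVP in the gas phase, unless something else is named, and a barrier is counted from the separated molecules. Counted that way, the calculation gives the step a 26.8 kcal/mol barrier in electronic energy above the separated molecules at ωB97M-V/def2-TZVP//B3LYP-D3(BJ)/def2-SVP in the gas phase.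

Now I walk the same saddle point through the other kinds of energy, one at a time. Zero-point energy comes in here, and the step carries a 27.1 kcal/mol barrier in electronic energy with zero-point energy above the separated molecules at ωB97M-V/def2-TZVP//B3LYP-D3(BJ)/def2-SVP in the gas phase. As a shift, going from electronic energy to electronic energy with zero-point energy at B3LYP-D3(BJ)/def2-SVP in the gas phase moves the barrier, counted from the separated molecules, by 0.3 kcal/mol, which counts as about the same. Next is enthalpy: going from electronic energy to enthalpy at B3LYP-D3(BJ)/def2-SVP in the gas phase moves the barrier, counted from the separated molecules, by 0.0 kcal/mol, which counts as about the same. The enthalpy figure itself is a 26.8 kcal/mol barrier in enthalpy above the separated molecules at ωB97M-V/def2-TZVP//B3LYP-D3(BJ)/def2-SVP in the gas phase.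

Free energy is the next stop, where I read a 38.9 kcal/mol barrier in free energy (harmonic, 1 atm) above the separated molecules at ωB97M-V/def2-TZVP//B3LYP-D3(BJ)/def2-SVP in the gas phase. At this stop, going from electronic energy to free energy (harmonic, 1 atm) at B3LYP-D3(BJ)/def2-SVP in the gas phase raises the barrier, counted from the separated molecules, by 12.1 kcal/mol. The low modes get their own treatment in the next figure, a 40.2 kcal/mol barrier in free energy (low modes after Grimme, 1 atm) above the separated molecules at ωB97M-V/def2-TZVP//B3LYP-D3(BJ)/def2-SVP in the gas phase. For that treatment, going from electronic energy to free energy (low modes after Grimme, 1 atm) at B3LYP-D3(BJ)/def2-SVP in the gas phase raises the barrier, counted from the separated molecules, by 13.4 kcal/mol.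

A free energy for dissolved molecules is quoted against a standard state, the reference concentration at which every species is taken to stand, here a fixed molarity in place of a fixed gas pressure. With that change of reference, the harmonic treatment arrives at a 37.0 kcal/mol barrier in free energy (harmonic, 1 M) above the separated molecules at ωB97M-V/def2-TZVP//B3LYP-D3(BJ)/def2-SVP in the gas phase. In that form, going from electronic energy to free energy (harmonic, 1 M) at B3LYP-D3(BJ)/def2-SVP in the gas phase raises the barrier, counted from the separated molecules, by 10.2 kcal/mol. The low-mode treatment on the same reference comes to a 38.3 kcal/mol barrier in free energy (low modes after Grimme, 1 M) above the separated molecules at ωB97M-V/def2-TZVP//B3LYP-D3(BJ)/def2-SVP in the gas phase, and going from electronic energy to free energy (low modes after Grimme, 1 M) at B3LYP-D3(BJ)/def2-SVP in the gas phase raises the barrier, counted from the separated molecules, by 11.5 kcal/mol.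

Each of these barriers belongs to one and the same saddle point. Where the step leads is the last question. The step closes with a reaction energy in electronic energy between the minima at the two ends of the path at B3LYP-D3(BJ)/def2-SVP in the gas phase that comes to -50.3 kcal/mol. The path also shows a reaction energy in electronic energy between the minima at the two ends of the path at ωB97M-V/def2-TZVP//B3LYP-D3(BJ)/def2-SVP in the gas phase that comes to -50.4 kcal/mol.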